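One pair of starting structures, two ways of joining them. On one side stands `Fc1ccc([C:9]#[N+:7][CH2-:4])cc1`, a linear three-atom unit: C9 carries the fluorophenyl ring and is triply bonded to N7, which has the formal positive charge, and N7 is bonded to the methylene carbon C4, which has the formal negative charge. On the other side stands `O=C1OC[CH:1]=[CH:3]1`, a five-membered ring ester with its double bond between C1 and C3. C3 is the alkene carbon attached to the carbonyl carbon, and C1 is the one attached to the ring methylene. Both ends of the three-atom unit have to find an alkene carbon, and there are two ways to pair them.

Path 1 is `Fc1ccc([C:9]#[N+:7][CH2-:4])cc1.O=C1OC[CH:1]=[CH:3]1>>O=C1OC[C@@H:1]2[CH2:4][N:7]=[C:9](c3ccc(F)cc3)[C@H:3]12`. Here C9-C3 forms and C4-C1 forms. Path 2 is `Fc1ccc([C:9]#[N+:7][CH2-:4])cc1.O=C1OC[CH:1]=[CH:3]1>>O=C1OC[C@H:1]2[C:9](c3ccc(F)cc3)=[N:7][CH2:4][C@@H:3]12`. Here C9-C1 forms and C4-C3 forms. Reading the drawings, C1-C3 drops to a single bond on each path, and each product holds a new five-membered ring fused to the ring ester, with N7 in that ring and double-bonded to C9. The difference sits in the connection: in the path 1 product the aryl-bearing carbon is attached to the carbon next to the carbonyl group, and in the path 2 product it is attached to the carbon next to the ring methylene.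

Open questions for later me: how far has each new bond come at each transition state, how high is each barrier, do the two barriers separate the paths, and what sets the two transition states apart?

Bonds go first, and they need a yardstick: the bond orders are of Wiberg's kind, in the IAO basis, at B3LYP-D3(BJ)/def2-SVP. Take path 1 and its pair of new bonds. C9-C3 stands at 19% of its change in bond order at the transition state of path 1, and C4-C1 stands at 25% of its change in bond order. Now the other pairing, on path 2. C9-C1 stands at 28% of its change in bond order at the transition state of path 2, and C4-C3 stands at 18% of its change in bond order.

Next come the heights of the two saddle points. Energies are given in electronic energy at ωB97M-V/def2-TZVP//B3LYP-D3(BJ)/def2-SVP in the gas phase and a barrier is counted from the separated molecules, unless something else is named. Side by side, the barrier in electronic energy above the separated molecules at ωB97M-V/def2-TZVP//B3LYP-D3(BJ)/def2-SVP in the gas phase on path 2, 1.2 kcal/mol, and that on path 1, 0.6 kcal/mol, are about the same. Written as a gap, the barrier in electronic energy above the separated molecules at ωB97M-V/def2-TZVP//B3LYP-D3(BJ)/def2-SVP in the gas phase of path 1 and that of path 2 lie 0.6 kcal/mol apart, which counts as about the same. For the fork itself, path 1 and path 2 lie too close to name a winner.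

On to the transition states themselves, one question at a time. How far have the new bonds come on average? The mean share of their change in bond order that the two forming bonds have made at the transition state of path 2, 23%, and that at the transition state of path 1, 22%, are about the same. Where do the saddle points sit along their paths? The transition state is early in both paths. How evenly do the two new bonds of each path move? The synchronicity at the transition state of path 1, 0.86, is larger than that at the transition state of path 2, 0.79.

What about the far end of each path, the two drawn products? The reaction energy in electronic energy between the separate, relaxed molecules of the two sides at ωB97M-V/def2-TZVP//B3LYP-D3(BJ)/def2-SVP in the gas phase on path 2, -75.7 kcal/mol, and that on path 1, -75.2 kcal/mol, are about the same.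

One more look at the same two saddle points, this time with energies from the method that produced the geometries. What do the two barriers come to there? The barrier in electronic energy above the separated molecules at B3LYP-D3(BJ)/def2-SVP in the gas phase on path 2, -2.3 kcal/mol, is higher than that on path 1, -4.3 kcal/mol.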